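The forecaster thought of the oxygen the moment this drawing came up: `CC(C)/[CH:8]=[S+:2]/[O-:5].C[C:1](c1ccoc1)=[CH2:9]>>CC(C)[C@H:8]1[S:2][O:5][CH2:9][C@@:1]1(C)c1ccoc1`. The step drawn here, read from left to right, is a 1,3-dipolar cycloaddition of a sulfine (a thiocarbonyl oxide) to an alkene. Partner A is `CC(C)/[CH:8]=[S+:2]/[O-:5]`, which bears S2, O5 and C8, and partner B is `[CH2:9]=[C:1](C)c1ccoc1`, which bears C1 and C9.

I read the drawing before anything else. S2 sits between C8 and O5. O5 carries the formal negative charge and S2 the formal positive one. C8 bears the isopropyl group and one hydrogen. C1 bears a methyl group and the furyl ring, and C9 is the methylene end of the alkene. Two bonds form, C8-C1 and O5-C9. The drawn C8-S2 double bond drops to a single bond. The drawn C1-C9 double bond drops to a single bond too. The product is a five-membered ring of C8, S2, O5, C9 and C1. The furyl ring is drawn alike on both sides.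

I follow the forecast one step at a time. The forecaster reasoned that O5 would attack the unsubstituted end at C9. It expected positive character to build on C1. It expected the methyl group and the furyl ring to stabilise that charge. It reasoned that C8 would then close onto C1. It thought that C8-C1 should be the longer forming bond at the saddle point, because C1 would become a quaternary carbon bearing the furyl ring. It expected O5-C9 to be the shorter one. It judged the sulfine a mediocre dipole and the alkene only moderately activated. It expected furyl donation to ease the climb, and it expected the need to pyramidalise sulfur to make the climb harder, but it was mistaken about that need, since sulfur is bonded only to C8 and O5 and cannot pyramidalise. It concluded from those partial bonds that the transition state should sit centrally along the path.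

I leave the forecast there and open the calculation. I take one question at a time. How many stages does the path have? The path has a single stage. The saddle point carries a single imaginary frequency of 450i cm-1. The five reacting atoms form a ring there, and the shape is exo, with methyl as the reference group.

I take the new carbon-carbon bond next. The optimised structure has C8-C1 at 2.34 Å at the transition state. The forecast of 2.45 Å for C8-C1 came out 0.11 Å too long, which counts as a hit.

Now the new carbon-oxygen bond. In the same structure I find O5-C9 at 1.98 Å. The forecast of 2.05 Å for O5-C9 came out 0.07 Å too long, which counts as a hit. I set these beside the finished ring, which has C8-C1 at 1.57 Å at the product end of the path and O5-C9 at 1.43 Å. The motion at the saddle point is my next check. C8-C1 makes up 46% of the stretching of the two forming bonds in the imaginary mode, and O5-C9 makes up 54% of the stretching of the two forming bonds in the imaginary mode.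

How far has the step come? Charges are IAO charges and bond orders are Wiberg bond orders in the IAO basis, at B3LYP-D3(BJ)/def2-SVP. The saddle point has C8-C1 with a bond order of 0.33 at the transition state and O5-C9 with a bond order of 0.43. At the saddle point, the bonds carried over from the two starting molecules show C8-S2 with a bond order of 1.32, C1-C9 with a bond order of 1.40 and S2-O5 with a bond order of 1.09. I turn the new bonds into a measure of progress. C8-C1 stands at 34% of its change in bond order, and O5-C9 stands at 44% of its change in bond order. On average the two forming bonds stand at 39% of their change in bond order. On where the saddle point sits, the blind forecast that the transition state would be central does not hold: the saddle point is early.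

Charge is my next question. Partner B has given up 0.07 e of charge at the transition state, and partner A has taken up 0.07 e of charge at the transition state. I keep each atom beside its own starting value. For the oxygen I have O5 with a charge of -0.80 e at the reactant end of the path and O5 with a charge of -0.67 e at the transition state. For the methylene end I have C9 with a charge of -0.31 e at the reactant end of the path and C9 with a charge of -0.16 e at the transition state.

The energy comes now. Energies are given in electronic energy at PBE0-D3(BJ)/def2-TZVP//B3LYP-D3(BJ)/def2-SVP in the gas phase, unless something else is named, and a barrier is counted from the separated molecules. I begin with the frontier orbitals of the separate partners. Partner B has the HOMO of partner B at -6.1 eV at B3LYP-D3(BJ)/def2-SVP, and partner A has the LUMO of partner A at -1.9 eV at B3LYP-D3(BJ)/def2-SVP. The gap from the HOMO of partner B to the LUMO of partner A at B3LYP-D3(BJ)/def2-SVP, 4.2 eV, is smaller than the gap from the HOMO of partner A to the LUMO of partner B at B3LYP-D3(BJ)/def2-SVP, 6.1 eV.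

Next I pay for the shape of the saddle point. The electronic distortion energy of partner B at B3LYP-D3(BJ)/def2-SVP in the gas phase, 10.3 kcal/mol, is smaller than that of partner A, 14.5 kcal/mol. The 14.5 kcal/mol of electronic energy to distort partner A, the 10.3 kcal/mol of electronic energy to distort partner B and the electronic interaction energy of -16.2 kcal/mol between them add up to the barrier of 8.6 kcal/mol in electronic energy above the separated molecules at B3LYP-D3(BJ)/def2-SVP in the gas phase.

I note the end of the path before the climb. The ring comes with a reaction energy in electronic energy between the separate, relaxed molecules of the two sides at PBE0-D3(BJ)/def2-TZVP//B3LYP-D3(BJ)/def2-SVP in the gas phase that comes to -29.2 kcal/mol.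

One number remains, the climb from the two molecules to the saddle point. The calculation gives a 17.4 kcal/mol barrier in electronic energy above the separated molecules at PBE0-D3(BJ)/def2-TZVP//B3LYP-D3(BJ)/def2-SVP in the gas phase. The blind forecast of 17.5 kcal/mol for the barrier in electronic energy above the separated molecules at PBE0-D3(BJ)/def2-TZVP//B3LYP-D3(BJ)/def2-SVP in the gas phase came out 0.1 kcal/mol too high, which counts as a hit.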